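On the left stand two molecules. In `[OH:9][CH2:3]c1cc(F)cc(F)c1` the carbon C3 is joined directly to a benzene ring whose two fluorine atoms sit meta to it; C3 also carries H3, one further hydrogen and the oxygen O9, and O9 bears H9. In `COC[CH:7]=[O:6]` the carbon C7 holds a double bond to O6 and one hydrogen, and its neighbour is a methylene carbon that bears a methoxy group. The reaction as drawn is `Fc1cc(F)cc([CH2:3][OH:9])c1.COC[CH:7]=[O:6]>>Fc1cc(F)cc([CH:3]=[O:9])c1.COC[CH2:7][OH:6]`. As drawn, from left to right, this step is an uncatalysed transfer of two hydrogens from an alcohol to a carbonyl group.

On the right, C3 keeps the ring and one hydrogen in `[O:9]=[CH:3]c1cc(F)cc(F)c1`, and C7 keeps its methylene neighbour in `COC[CH2:7][OH:6]`. Two bonds form, H3-C7 and H9-O6, and two break, H3-C3 and O9-H9. The drawn structures also show that C3-O9 rises to a double bond and C7-O6 drops to a single bond. C3 goes from two hydrogens to one, C7 from one hydrogen to two. O9 carries H9 on the left and no hydrogen on the right; O6 carries no hydrogen on the left and the former H9 on the right. The ring, the two fluorine atoms and the methoxy group stand alike on both sides, and no bond joins C3 to C7 or O9 to O6 on either side.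

Energies and bond orders now come in with the path itself. Here the level is B3LYP-D3(BJ)/def2-SVP in the gas phase, energies are told in electronic energy and a barrier is measured from the complex of the two partners, save where something else is named. Charges are IAO charges and bond orders are Wiberg bond orders in the IAO basis. The bonds to watch are H3-C7 and H9-O6, with H3-C3 and O9-H9 beside them. Once 3% of the stretch of the path in which the bonds change lies behind, the electronic energy at B3LYP-D3(BJ)/def2-SVP in the gas phase has come to 9.6 kcal/mol above the complex of the two partners; H3-C7 measures 1.89 Å (bond order 0.05), H9-O6 measures 1.64 Å (0.10), H3-C3 measures 1.11 Å (0.87), O9-H9 measures 0.98 Å (0.77).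

Where does the transition state lie? The transition state is reached at 51% of the stretch of the path in which the bonds change. How far have the four bonds come at that point? The four forming and breaking bonds have made 48% of their change in bond order at the transition state, on average: by that measure (under 40% early, over 60% late) it is central; where it lies on the way, in per cent of the stretch, is another measure. How high does the path climb? For that saddle point the calculation finds a barrier of 26.1 kcal/mol at B3LYP-D3(BJ)/def2-SVP in the gas phase, in electronic energy, above the complex of the two partners, next to a barrier of 31.9 kcal/mol at ωB97M-V/def2-TZVP//B3LYP-D3(BJ)/def2-SVP in the gas phase, in electronic energy, above the complex of the two partners.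

On the other side of the transition state the atoms to look at are again H3 and H9. Once 94% of the stretch of the path in which the bonds change lies behind, the electronic energy at B3LYP-D3(BJ)/def2-SVP in the gas phase has come to 7.1 kcal/mol above the complex of the two partners; H3-C7 measures 1.11 Å (bond order 0.86), H9-O6 measures 0.98 Å (0.76), H3-C3 measures 1.84 Å (0.06), O9-H9 measures 1.62 Å (0.11). From the point at 94% of that stretch the energy has 12.3 kcal/mol yet to fall to the minimum at the product end of the path. The calculation gives a -5.2 kcal/mol reaction energy at B3LYP-D3(BJ)/def2-SVP in the gas phase, in electronic energy, between the minima at the two ends of the path.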